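`C[C:8](=[CH2:1])[O:9][CH2:3][C:6]#[C:5]c1ccc(C#N)cc1`

On the left, C8 carries a methyl group, a double bond to the methylene end C1, and the ether oxygen O9. O9 runs to the methylene C3, C3 sits on the alkyne carbon C6, and the other alkyne carbon, C5, bears a benzene ring with a cyano group at the para position. The step as drawn is `C[C:8](=[CH2:1])[O:9][CH2:3][C:6]#[C:5]c1ccc(C#N)cc1>>C[C:8]([CH2:1][C:5](c1ccc(C#N)cc1)=[C:6]=[CH2:3])=[O:9]`. The step drawn here, read from left to right, is a propargyl Claisen-type [3,3]-sigmatropic rearrangement to an allene.

Reading the two sides, C1-C5 forms and O9-C3 breaks. C8-O9 rises to a double bond and C1-C8 drops to a single bond. C3-C6 rises to a double bond, and C6-C5 goes from triple to double. At the transition state the reacting atoms form a ring of six atoms.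

From these structures one would expect a single cyclic transition state with no intermediate, and so a path in one stage. The forecaster reasoned that the methyl group on C8 should help C1 attack C5. It reasoned that the cyano group should pull electron density from the alkyne and make C5 easier to attack, but it mistook the site: an acceptor ring on C5 makes the far carbon, C6, the electrophilic one. On the forecaster's reasoning, both effects should bring the barrier somewhat below that of a plain alkyl case. The forecaster expected O9-C3 to go ahead of C1-C5, since the ether bond should be weak and the new carbonyl should favour its cleavage. The forecaster pictured the transition state roughly midway along the path, since the new carbonyl should offset the cost of turning the alkyne into an allene.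

Now the path. For the energies here, energies are given in electronic energy at B3LYP-D3(BJ)/def2-SVP in the gas phase and a barrier is counted from the minimum at the reactant end of the path, unless something else is named. By bond order is meant the Wiberg bond order in the IAO basis. Watch the gap between C1 and C5 and the bond between O9 and C3: 23% into the stretch of the path in which the bonds change, the electronic energy at B3LYP-D3(BJ)/def2-SVP in the gas phase stands at 20.2 kcal/mol above the minimum at the reactant end of the path; C1-C5 is 2.37 Å long (bond order 0.14), O9-C3 is 1.52 Å long (0.82).

Where does the transition state lie? The transition state comes at 43% of the stretch of the path in which the bonds change. The blind forecast that the transition state would be central does not hold: judged by how far the bond changes have come, the transition state is early.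

Do the two bonds change together or one after the other? At the transition state, O9-C3 and C1-C5 are about equally far along. O9-C3 is half changed at 48% of the stretch of the path in which the bonds change, and C1-C5 is half changed at 51% of that stretch. The blind forecast that O9-C3 would change before C1-C5 along the path stays open: the calculation does not settle it.

How high is the climb to that transition state? The calculation puts it at a 29.7 kcal/mol barrier above the minimum at the reactant end of the path, in electronic energy at ωB97M-V/def2-TZVP//B3LYP-D3(BJ)/def2-SVP in the gas phase. Next to it stands a 25.5 kcal/mol barrier above the minimum at the reactant end of the path, in electronic energy at B3LYP-D3(BJ)/def2-SVP in the gas phase. The blind forecast of 27.0 kcal/mol for the barrier in electronic energy above the minimum at the reactant end of the path at B3LYP-D3(BJ)/def2-SVP in the gas phase proved 1.5 kcal/mol too high, which counts as a hit.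

Then the shape of the path: the blind forecast that the path would run in one stage holds: the path runs in one stage.

Back at C1-C5 and O9-C3, 100% into the stretch of the path in which the bonds change, the electronic energy at B3LYP-D3(BJ)/def2-SVP in the gas phase stands at 7.3 kcal/mol below the minimum at the reactant end of the path; C1-C5 is 1.58 Å long (bond order 0.93), O9-C3 is 2.37 Å long (0.04). From the point at 100% of that stretch the energy has 17.6 kcal/mol yet to fall to the minimum at the product end of the path. The calculation gives a -24.9 kcal/mol reaction energy between the minima at the two ends of the path, in electronic energy at B3LYP-D3(BJ)/def2-SVP in the gas phase.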